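Which bonds form and which break in our two reactions? Here is the first reaction: `C[N:3](O)[C:2](=O)[C:11](C)(C)[C:8]#N>>C[C:11](C)=[C:2]=O.C[N:3](O)[C:8]#N`. Read it off the labels. The bond N3-C8 forms. The bond C11-C8 breaks, and the bond N3-C2 breaks too. The bond C11-C2 rises to a double bond. That makes one new bond, two bonds lost and a fourth bond whose order changes.

Here is the second reaction: `COC(=O)[NH:5][CH2:9][CH3:12]>>COC(=O)[NH+:5]=[CH-:9].[CH4:12]`. The bond C12-H9 forms. The bond C9-H9 breaks, and the bond C12-C9 breaks too. The bond C9-N5 rises to a double bond. You have the same tally again: one new bond, two bonds lost and a fourth bond whose order changes.

Now look at what carries those atoms, starting with the reactant of the first reaction. Its carbonyl carbon is C2. C2 holds the carbonyl oxygen and has two neighbours besides, N3 and C11. N3 bears a methyl group and a hydroxyl group. C11 bears no hydrogen: its four neighbours are C2, C8 and two methyl carbons. C8 is the carbon of a cyano group. Read along the molecule and you meet N3, C2, C11 and C8 in a chain, with N3 and C8 at its two ends. The new bond joins those two ends. In the calculation the saddle point has these reacting atoms in a ring of four atoms.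

At the end two molecules stand where one stood. C2 and C11 stay bonded, and they make up the ketene `C[C:11](C)=[C:2]=O`: C2 keeps its oxygen and C11 keeps its two methyl groups. N3 keeps its methyl group and its hydroxyl group and now carries the cyano group, in `C[N:3](O)[C:8]#N`. The cyano group has changed its host, from a carbon to a nitrogen, and the carbonyl carbon has parted from its nitrogen. The hydroxyl group plays no drawn part: it is there at the start and there at the end. Count the bonds to hydrogen in this reactant: three on the methyl group at N3, one in the hydroxyl group, and three on each of the two methyl groups at C11. That gives ten. The products carry the same ten bonds, and none of the named atoms is a hydrogen.

Now take the reactant of the second reaction, a carbamate. Its carbonyl carbon holds the carbonyl oxygen, a methoxy group and the nitrogen N5. N5 carries one hydrogen and an ethyl group. C9 is the carbon of that ethyl group bonded to N5, and C12 is its methyl carbon. C9 carries two hydrogens, and H9 is the one that takes part. C12 has three hydrogens of its own, and with H9 it leaves as methane, `[CH4:12]`. What remains is `COC(=O)[NH+:5]=[CH-:9]`. Its methoxy group and carbonyl group stand unchanged, N5 keeps its hydrogen, and C9 keeps one hydrogen. The drawing gives this product formal charges, plus on N5 and minus on C9; the reactant has none. At the saddle point three of the four named atoms form a ring, C9, H9 and C12, and a bond that changes, C9-N5, lies outside it. Count the bonds to hydrogen here too: three on the methoxy group, one on N5, two on C9 and three on C12. That gives nine. One of the nine, C9-H9, breaks, and the new bond C12-H9 stands in the methane.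

Now set the two drawings side by side. Each reaction starts from a single neutral molecule with a carbonyl group bonded to a nitrogen, and each ends as two molecules. In each, one atom or group changes its partner: the cyano group in the first reaction, a hydrogen in the second. The differences begin at the carbonyl group. In the first reaction the carbonyl carbon is one of the reacting atoms, and its bond to nitrogen is lost. In the second reaction the carbonyl carbon stands beside the reacting atoms, and its bond to nitrogen stays. The new double bond joins two carbons in the first reaction and a carbon to a nitrogen in the second. The reactant of the first reaction holds ten atoms other than hydrogen and splits them five and five between its products. The reactant of the second reaction holds seven and splits them six and one. The products of the first reaction carry no formal charges; one product of the second reaction carries two.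

With the ketene on one side and methane on the other, in the second reaction a hydrogen is among the atoms whose bonds form or break, in the first reaction none is; both start from one molecule and end as more than one; the two are paired because their electronic barriers lie within 5.0 kcal/mol, their heavy atoms within three, they share no molecule and are not of one class.

Each barrier is counted from the minimum at the reactant end of the path; all stand at ωB97M-V/def2-TZVP on geometries from B3LYP-D3(BJ)/def2-SVP in the gas phase. A frequency calculation at B3LYP-D3(BJ)/def2-SVP gives the zero-point and thermal terms; the temperature is 298.15 K.

The barrier of the first reaction, kind by kind, in kcal/mol: 84.0 (electronic energy), 81.3 (with zero-point energy), 81.3 (enthalpy), 81.3 (free energy, harmonic, 1 atm), 81.3 (free energy, low modes after Grimme, 1 M).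

The barrier of the second reaction, kind by kind, in kcal/mol: 85.8 (electronic energy), 81.0 (with zero-point energy), 81.2 (enthalpy), 81.0 (free energy, harmonic, 1 atm), 80.7 (free energy, low modes after Grimme, 1 M).

Go back to the left side of each drawing, where the reactant stands alone. A move of the standard state from 1 atm to 1 M changes neither free-energy barrier: one species goes in and one saddle point comes out in each reaction. What is left of the last step once the standard state is set aside, about +0.1 in the first reaction and about -0.3 kcal/mol in the second, is the low modes' treatment after Grimme.

In electronic energy the second reaction's barrier is the higher by 1.8 kcal/mol; in free energy (low modes after Grimme, 1 M) the two lie within 1.0 kcal/mol of each other: the gap has closed to within that mark. Step by step, the first reaction's barrier less the second's changes by +2.1 with zero-point energy, by -0.2 on the way to enthalpy, by +0.2 on the way to free energy and by +0.3 kcal/mol in the last step: together +2.4 kcal/mol, from -1.8 kcal/mol in electronic energy to +0.6 kcal/mol in free energy (low modes after Grimme, 1 M); a plus raises the first reaction's barrier against the second's. No other step moves the gap as far as zero-point energy does; among pairs of this kind (a hydrogen at the changing bonds in one reaction alone; both from one molecule to more than one) drawn as this one is, computed alike, in which one step leads at all, it is that step in 81 of every 100. Zero-point energy shifts the second reaction's barrier by -4.8 and the first reaction's by -2.7 kcal/mol; 2.1 kcal/mol lies between the two steps, and the lower one is the second reaction's.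

The bond C9-H9 sits in the ethyl group of the carbamate, on the carbon joined to N5. Above 2,500 cm-1 the first reaction has ten modes in the reactant and ten at the saddle point, the second nine and eight; in both the first count equals the number of bonds to hydrogen atoms; the second reaction has one such mode fewer at its saddle point and one bond to hydrogen that breaks, C9-H9; the first reaction has none fewer and none that breaks.

Split each drawn molecule into its bonds to hydrogen and everything else, and of the two zero-point steps the modes above 2,500 cm-1 give -0.1 in the first reaction and -4.1 kcal/mol in the second, 4.0 kcal/mol apart, the lower in the second reaction; all other modes together give -2.6 in the first and -0.7 kcal/mol in the second.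

Back on the drawing of the second reaction, a hydrogen passes from one carbon to the other, and in this pair, as in 82 of 100 of its kind, the lower zero-point step is that of the reaction with a hydrogen among the atoms whose bonds form or break; here every pair of the kind is counted, whichever step leads, and only the two zero-point steps are compared. In the second reaction one stretch of a bond to hydrogen, a mode above 2,500 cm-1, is there in the reactant and not at the saddle point: that of the bond that breaks; its zero-point energy comes off the barrier; the modes above 2,500 cm-1 put 4.0 kcal/mol between the two zero-point steps, and all other modes together take back 1.9 kcal/mol of it.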